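A: Read the chain in `C/[C:2](=[C:9](\O)[CH-:8]O)[NH+:3]=[CH2:1]` as drawn. C8 carries the formal negative charge, a hydrogen and a hydroxyl group. Its neighbour C9 bears the second hydroxyl group and is double-bonded to C2, which holds the methyl group. N3 sits on C2 with the formal positive charge and is double-bonded to C1, an unsubstituted methylene end.

B: Which bonds have to change?

A: C8-C1 forms, nothing breaks, and C1-N3 drops to a single bond. The product `CC1=C(O)C(O)CN1` is a ring of five atoms with a neutral nitrogen.

B: What would one expect from that alone?

A: The forecaster reasoned that closure cancels two formal charges of opposite sign, so the product should lie well below the reactant. It reasoned that the saddle point should therefore come soon on the path, with a stretched forming bond. The forecaster thought that the two ends already stand ready for closure, so the barrier should be small. The main cost was expected to be the twisting of both ends out of conjugation.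

B: Then the geometry. How long is the new bond at the top?

A: The calculation gives a C8-C1 distance of 2.50 Å at the transition state, against a C8-C1 distance of 1.54 Å at the product end of the path. On that distance: the blind forecast of 2.20 Å for C8-C1 at the transition state came out 0.30 Å too short.

B: And how far has the bond come?

A: A convention comes in here: charges are IAO charges and bond orders are Wiberg bond orders in the IAO basis, at B3LYP-D3(BJ)/def2-SVP. The calculation gives a C8-C1 bond order of 0.37 at the transition state, and C8-C1 has covered 28% of the way to its product bond order. On the position, the saddle point is early.

B: Does the formal carbanion carry its charge?

A: The calculation puts 0.00 e on C8 at the reactant end of the path and -0.39 e on C1.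

B: Now the energies. Under which convention?

A: For what comes next, the level is ωB97M-V/def2-TZVP//B3LYP-D3(BJ)/def2-SVP in the gas phase and the energies are given in electronic energy, unless something else is named; a barrier is counted from the minimum at the reactant end of the path. The calculation gives a barrier of 5.5 kcal/mol in electronic energy above the minimum at the reactant end of the path at ωB97M-V/def2-TZVP//B3LYP-D3(BJ)/def2-SVP in the gas phase.

B: And the forecast?

A: On the barrier: the blind forecast of 8.0 kcal/mol for the barrier in electronic energy above the minimum at the reactant end of the path at ωB97M-V/def2-TZVP//B3LYP-D3(BJ)/def2-SVP in the gas phase came out 2.5 kcal/mol too high.

B: Where does the step end?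

A: The calculation gives a reaction energy of -46.4 kcal/mol in electronic energy between the minima at the two ends of the path at ωB97M-V/def2-TZVP//B3LYP-D3(BJ)/def2-SVP in the gas phase.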